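`C[C:3](C)=[N+:6]=[N-:1].COC(=O)C[C:9](C)=[CH2:8]`

Two methyl groups sit on C3, the carbon end of the diazo unit, and that carbon carries no hydrogen. From C3 the chain runs through N6, which bears the formal positive charge, to the terminal N1, which bears the formal negative charge. In the alkene the two ends differ: C8 is a methylene end with two hydrogens, whereas C9 carries a methyl group and a methylene arm, and that arm ends in the ester group. The reaction as drawn is `C[C:3](C)=[N+:6]=[N-:1].COC(=O)C[C:9](C)=[CH2:8]>>COC(=O)C[C@@:9]1(C)[N:1]=[N:6][C:3](C)(C)[CH2:8]1`. As drawn, from left to right, this step is a 1,3-dipolar cycloaddition of a diazo compound to an alkene.

Two separate molecules stand on the left of the arrow and one stands on the right, and no atom is lost. Two bonds form: C3-C8 joins the carbon with the two methyl groups to the methylene end, and N1-C9 joins the terminal nitrogen to the substituted alkene carbon. C3-N6 drops to a single bond, and C8-C9 drops to a single bond. The new ring holds five atoms, C3, N6, N1, C9 and C8, with N1 and N6 joined by a double bond. In the drawn ring, C3 and C9 each have four bonds to atoms other than hydrogen, and C9 is drawn as a stereocentre. The ester group stays as drawn on both sides.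

The computed path can now be followed through these atoms. What follows is electronic energy at B3LYP-D3(BJ)/def2-SVP in the gas phase, with each barrier counted from the complex of the two partners, wherever nothing else is named. Bond orders are Wiberg bond orders in the IAO basis and charges are IAO charges. The pairs to look at are C3 with C8 and N1 with C9. 4% into the stretch of the path in which the bonds change, the electronic energy at B3LYP-D3(BJ)/def2-SVP in the gas phase stands at 8.6 kcal/mol above the complex of the two partners; C3-C8 is 2.57 Å long (bond order 0.07), N1-C9 is 2.67 Å long (0.05).

How high is the barrier of this step? The calculation gives a barrier of 16.4 kcal/mol at B3LYP-D3(BJ)/def2-SVP in the gas phase, in electronic energy, above the complex of the two partners, and beside it a barrier of 17.9 kcal/mol at ωB97M-V/def2-TZVP//B3LYP-D3(BJ)/def2-SVP in the gas phase, in electronic energy, above the complex of the two partners. Where does the transition state lie? The transition state is reached at 35% of the stretch of the path in which the bonds change. How far have the two forming bonds changed there? The two forming bonds have made 32% of their change in bond order at the transition state, on average: by that measure (under 40% early, over 60% late) it is early; where it lies on the way, in per cent of the stretch, is another measure. Along the path the bonds change in one stage.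

Beyond the transition state, attention returns to C3-C8 and N1-C9. 75% into the stretch of the path in which the bonds change, the electronic energy at B3LYP-D3(BJ)/def2-SVP in the gas phase stands at 5.3 kcal/mol below the complex of the two partners; C3-C8 is 1.68 Å long (bond order 0.89), N1-C9 is 1.99 Å long (0.67). From the point at 75% of that stretch the energy has 21.3 kcal/mol yet to fall to the minimum at the product end of the path. The step carries a reaction energy of -26.6 kcal/mol at B3LYP-D3(BJ)/def2-SVP in the gas phase, in electronic energy, between the minima at the two ends of the path. On the same geometries the more reliable ωB97M-V/def2-TZVP gives this step a reaction energy of -36.3 kcal/mol.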